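`O=[N+]([O-])c1ccc([S-:6])cc1.C=C[CH2:5][Cl:8]`

Two bonds matter in today's case, and you can name them at once: S6-C5 has to be made and C5-Cl8 has to be broken. Here is the reaction as drawn: `O=[N+]([O-])c1ccc([S-:6])cc1.C=C[CH2:5][Cl:8]>>C=C[CH2:5][S:6]c1ccc([N+](=O)[O-])cc1.[Cl-:8]`. As drawn, from left to right, this step is a bimolecular nucleophilic substitution of an alkyl halide by an anion.

Read the left side with care. The anion `O=[N+]([O-])c1ccc([S-:6])cc1` contains a six-membered ring. S6 hangs on that ring and carries the formal negative charge. Across the ring from S6 stands a nitro group, whose atoms appear unchanged on the right, and none of its bonds is on your list. Now the partner, `C=C[CH2:5][Cl:8]`. C5 is a methylene carbon, with the vinyl group on one side and Cl8 on the other. On the right-hand side you find C5 bonded to S6 in `C=C[CH2:5][S:6]c1ccc([N+](=O)[O-])cc1`, and Cl8 stands alone as the anion `[Cl-:8]`. Both C5 and S6 keep their other neighbours: C5 its vinyl group, S6 its ring. The negative charge sits on S6 on the left and on Cl8 on the right, so count it: one charge on each side.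

That is all the drawing tells you. Everything else has to come from following the path from the reactant end onward, so let us fix the terms. What follows is electronic energy at B3LYP-D3(BJ)/ma-def2-SVP (with p functions on hydrogen) in a conductor-like polarizable continuum model of acetonitrile, with each barrier counted from the complex of the two partners, wherever nothing else is named; the geometries were optimised in that medium too. The bond orders are of Wiberg's kind, in the IAO basis.

Look at S6-C5 and C5-Cl8: the point at 4% of the stretch of the path in which the bonds change has an electronic energy at B3LYP-D3(BJ)/ma-def2-SVP (with p functions on hydrogen) in a conductor-like polarizable continuum model of acetonitrile of 5.3 kcal/mol above the complex of the two partners, with 3.13 Å for S6-C5 (bond order 0.04), 1.98 Å for C5-Cl8 (0.81).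

Where does the transition state lie? The transition state is reached at 33% of the stretch of the path in which the bonds change. And what do S6-C5 and C5-Cl8 look like there? The point at 33% of the stretch of the path in which the bonds change has an electronic energy at B3LYP-D3(BJ)/ma-def2-SVP (with p functions on hydrogen) in a conductor-like polarizable continuum model of acetonitrile of 10.1 kcal/mol above the complex of the two partners, with 2.81 Å for S6-C5 (bond order 0.21), 2.36 Å for C5-Cl8 (0.44). The climb comes out as a barrier that comes to 10.1 kcal/mol above the complex of the two partners, in electronic energy at B3LYP-D3(BJ)/ma-def2-SVP (with p functions on hydrogen) in a conductor-like polarizable continuum model of acetonitrile. Beside that barrier stands a barrier that comes to 17.8 kcal/mol above the complex of the two partners, in electronic energy at ωB97M-V/def2-TZVP//B3LYP-D3(BJ)/ma-def2-SVP (with p functions on hydrogen) in a conductor-like polarizable continuum model of acetonitrile.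

How far have the bond changes come at that saddle point? Judged by how far the bond changes have come at the transition state, 37% on average (under 40% early, over 60% late), the transition state is early; the per cent of the stretch says where it lies on the way, which is another measure. Which of your two bonds has come further there? At the transition state, S6-C5 is less advanced than C5-Cl8. And do the bonds change together, or one after the other? Along the path C5-Cl8 changes before S6-C5. By which point has each made half of its change? C5-Cl8 has made half of its change by 31% of the stretch of the path in which the bonds change, and S6-C5 has made half of its change by 59% of that stretch. The path has a single stage.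

Now return to S6-C5 and C5-Cl8: the point at 74% of the stretch of the path in which the bonds change has an electronic energy at B3LYP-D3(BJ)/ma-def2-SVP (with p functions on hydrogen) in a conductor-like polarizable continuum model of acetonitrile of 0.9 kcal/mol above the complex of the two partners, with 2.30 Å for S6-C5 (bond order 0.67), 2.86 Å for C5-Cl8 (0.07).

From the point at 74% of that stretch the energy has 20.8 kcal/mol yet to fall to the minimum at the product end of the path. The calculation gives a -19.9 kcal/mol reaction energy between the minima at the two ends of the path, in electronic energy at B3LYP-D3(BJ)/ma-def2-SVP (with p functions on hydrogen) in a conductor-like polarizable continuum model of acetonitrile.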